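Bonds to make and break, labels on: `C[S:5]c1ccccc1Cl.C1CC1[C:7](=[O:2])[O:9][OH:1]>>C[S@:5](c1ccccc1Cl)=[O:1].C1CC1[C:7]([OH:2])=[O:9]`. The step drawn here, read from left to right, is an oxidation of a sulfide or thiophene at sulfur by a peracid. To make: S5-O1 and H1-O2. To break: O1-H1 and O1-O9. Two further bonds change order, O9-C7 and C7-O2.

Start with the sulfide, `C[S:5]c1ccccc1Cl`. S5 has two neighbours, both carbons: a methyl group and a benzene ring. That six-membered ring carries one chlorine, on the carbon next to the one bonded to S5. S5 has no oxygen on it yet.

Now the peracid, `C1CC1[C:7](=[O:2])[O:9][OH:1]`. Its three-membered carbon ring is bonded to C7. C7 bears O2 by a double bond and O9 by a single bond. O9 is bonded to O1, and O1 bears H1, the one hydrogen on oxygen in the whole reacting pair. Note for later: O2 is the doubly bonded oxygen here and has no hydrogen, and the peroxide link is O1-O9. Easy to mix up O1 and O2 when rereading this.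

Bond by bond, O1 holds two bonds at the start, to O9 and to H1. O1-O9 breaks, O1-H1 breaks and S5-O1 forms, which leaves O1 attached to S5 alone. O9 has lost its link to O1, and O9-C7 rises to a double bond. C7-O2 drops to a single bond, and H1-O2 forms.

New in the products: the sulfoxide `C[S@@:5](=[O:1])c1ccccc1Cl`, where S5 bears the methyl group, the chlorinated benzene ring and O1, drawn with a double bond and a defined configuration at S5; and the carboxylic acid `[O:9]=[C:7]([OH:2])C1CC1`, where O2 bears the former H1. Everything is neutral as drawn, with no formal charges on any species. The methyl group, the chlorine and both rings hold no bond that changes.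

B3LYP-D3(BJ)/def2-SVP for energies, geometries and harmonic frequencies alike, ideal gases at 298.15 K and 1 atm each; in this class two molecules meet at the saddle point, and barriers count from the separated molecules. A Gibbs free energy of activation adds to the electronic barrier the changes in zero-point energy, thermal enthalpy and, times minus the temperature, entropy. In electronic energy 4.5 kcal/mol, in free energy 15.3 kcal/mol: this reaction's correction comes to +10.8 kcal/mol. The entropy term alone comes to +10.9 kcal/mol: at the saddle point two molecules move as one unit, and free motion has turned into vibration. 69 reactions of the class are counted: their median correction is +10.5 kcal/mol, and four of five run from +9.8 kcal/mol to +11.9 kcal/mol; here it lies inside that range. For a further reaction of the class: its electronic barrier plus 10.5 kcal/mol, margin 1.4 kcal/mol: enough in at least four of five counted reactions. For this reaction the sum is 15.0 kcal/mol, the computed barrier 15.3 kcal/mol: a gap of 0.3 kcal/mol, inside the margin.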